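`Fc1ccc(C(c2ccc(F)cc2)[S@H+:5][SiH2-:4])cc1>>Fc1ccc(C(c2ccc(F)cc2)[S:5][SiH3:4])cc1`

`CCC(CC)[S@@H+:5][SiH2-:4]>>CCC(CC)[S:5][SiH3:4]`

The pair shown is made of two reactions of a single class: each time, from left to right as drawn, a shift of a hydrogen from sulfur to silicon in the Lewis adduct of a silylene with a single thiol molecule, the second half of the insertion into the S-H bond, computed in the gas phase.

A single change separates the two reactions: the carbon bonded to S5 bears two 4-fluorophenyl groups in the 4-fluorophenyl member and two ethyl groups in the ethyl member. On the left-hand side of each reaction stands the adduct. There S5 carries a formal positive charge and is bonded to that carbon, to Si4 and to H5, while Si4 carries a formal negative charge and two hydrogens of its own. On the right-hand side stands a neutral molecule: S5 is bonded to the same carbon and to Si4, and Si4 carries three hydrogens, the former H5 among them. Neither S5 nor Si4 bears a formal charge on this side. The right-hand side has the Si4-H5 bond, which the left-hand side lacks, and the S5-H5 bond of the left-hand side is gone. These two bond changes are the same in the 4-fluorophenyl member and the ethyl member. The carbon that bears the changed groups is next to S5, one of the atoms whose bonds change, and it is separated from Si4 by S5. The changed groups themselves sit further off, on both sides of each reaction: each is joined to that carbon, which stands between the group and S5.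

Which member has the lower, that is the more negative, reaction energy is said only for differences above 1.0 kcal/mol; either member's reaction energy is a difference between the reactant and the product, each at its lowest located minimum: right-hand side less left-hand side; only the medium changes; the reaction energies stay electronic and at B3LYP-D3(BJ)/def2-SVP; the four numbers rest on the structures optimised in the gas phase. In the gas phase the 4-fluorophenyl member shows a reaction energy of -45.1 kcal/mol, the ethyl member one of -42.8 kcal/mol, so that the 4-fluorophenyl member lies 2.3 kcal/mol lower. In a conductor-like polarizable continuum model of acetonitrile, -40.3 kcal/mol is computed as the reaction energy of the 4-fluorophenyl member, -38.2 kcal/mol as that of the ethyl member; the difference comes to 2.1 kcal/mol, and the lower value belongs to the 4-fluorophenyl member. The difference, the ethyl member's reaction energy less the 4-fluorophenyl member's, is what a formal exchange would cost or give: the ethyl member's reaction forwards together with the 4-fluorophenyl member's backwards. From the gas phase to the conductor-like model of acetonitrile, +4.8 kcal/mol is the shift of the 4-fluorophenyl member's reaction energy and +4.6 kcal/mol that of the ethyl member's: the difference goes from +2.3 kcal/mol to +2.1 kcal/mol, a change of 0.2 kcal/mol. For this class the count runs over 123 pairs, which draw on 117 reactions: signs aside, the median is 4.3 kcal/mol for a reaction energy's shift and 0.5 kcal/mol for a difference's change, and 0.9 kcal/mol bounds the change in eight pairs out of ten; a lower member is named in the gas phase in 60 pairs; in the conductor-like model of acetonitrile that member stays lower in 38, gives way in none, and the call is too close in 22; the pairs counted for the class include this pair. If a further pair from the class is to be judged, take the difference in the conductor-like model of acetonitrile to be its value in the gas phase: within 0.9 kcal/mol of that value eight times out of ten; the ranking is kept in 38 of 60 ranked pairs; single reaction energies are shifted at least twice as much, 4.3 kcal/mol against 0.5 kcal/mol in the median; the counts compare one setting with the other and give no verdict on the continuum model. Carried over unchanged, this pair's difference would be off by 0.2 kcal/mol, within the 0.9 kcal/mol allowed; the ranking is the same both times: the 4-fluorophenyl member lies lower in the gas phase and in the conductor-like model of acetonitrile.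

How often such an estimate holds was counted on some computed cases of the class; for further cases it may hold less often.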